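`O=[C:8]=[CH:1]F.COC(=O)OC[CH:6]=[O:5]>>COC(=O)OC[C@H:6]1[C@H:1](F)[C:8](=O)[O:5]1`

`CC(C)[CH:1]=[C:8]=O.COC(=O)OC[CH:6]=[O:5]>>COC(=O)OC[C@H:6]1[C@H:1](C(C)C)[C:8](=O)[O:5]1`

Read from left to right, both reactions drawn here are of one class: each is a [2+2] cycloaddition of a ketene with a carbonyl compound to a beta-lactone.

One group is all that differs between the two drawings: the fluoro member has a fluorine on C1 of the ketene, and the isopropyl member has an isopropyl group on that same carbon. In both, C1 also bears one hydrogen and is double-bonded to C8, the central ketene carbon, which is double-bonded to its own oxygen. The partner is the same small aldehyde in both members. Its carbonyl carbon C6 bears one hydrogen and a methylene, and that methylene is tied through oxygen to a methyl carbonate group; O5 is the aldehyde oxygen. Two new bonds form in each reaction, C1-C6 and C8-O5. The C1-C8 double bond drops to a single bond, and the C6-O5 double bond drops to a single bond. The changed group stands directly on C1, an atom that takes one of the new bonds. Each product holds a four-membered ring of three carbons and one oxygen. In that lactone ring, C1 carries the fluorine or the isopropyl group beside the carbonyl carbon C8, and C6 carries the methyl carbonate side chain.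

For either member a barrier is the height above the separated molecules; electronic energy and the gas phase hold for every barrier here; at 1.0 kcal/mol or less a gap counts as too close to call; no structure is optimised anew for either level: the geometries are those of B3LYP-D3(BJ)/def2-SVP.

For the fluoro member the barrier at M06-2X/def2-TZVP is 13.3 kcal/mol, for the isopropyl member it is 22.9 kcal/mol: the fluoro member has the lower one, by 9.6 kcal/mol.

At ωB97M-V/def2-TZVP the calculation gives 12.1 kcal/mol for the fluoro member and 21.4 kcal/mol for the isopropyl member; the gap is 9.3 kcal/mol, and the lower barrier is the fluoro member's.

From M06-2X/def2-TZVP to ωB97M-V/def2-TZVP the fluoro member's barrier moves by -1.2 kcal/mol and the isopropyl member's by -1.5 kcal/mol; the gap between the two, counted as the isopropyl member's barrier less the fluoro member's, changes from +9.6 kcal/mol to +9.3 kcal/mol, by 0.3 kcal/mol.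

For the 461 pairs counted in this class, which 357 reactions make up, a single barrier moves by a median of 1.0 kcal/mol, the gap of a pair by a median of 0.2 kcal/mol, signs left aside; eight of ten gaps keep within 0.6 kcal/mol; among the 335 pairs with a called gap at M06-2X/def2-TZVP the order is the same at ωB97M-V/def2-TZVP for 322, the other way round for none and too close to call for 13; this pair is one of those counted.

Should a further pair of this class come up, take the gap at M06-2X/def2-TZVP as the estimate of the gap at ωB97M-V/def2-TZVP, usually to within 0.6 kcal/mol; the barriers themselves move at least twice as far: 1.0 kcal/mol in the median against 0.2 kcal/mol; these numbers are on the change of level alone, not on how true either level is.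

This pair's own move of the gap, 0.3 kcal/mol, lies within the 0.6 kcal/mol of eight in ten; and the order stands: the lower barrier is the fluoro member's at M06-2X/def2-TZVP and at ωB97M-V/def2-TZVP.

How often such an estimate holds was counted on some computed cases of the class; for further cases it may hold less often.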